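Which bonds change in `C[Se@:8](=[O:3])[CH2:5][CH2:7]c1ccncc1>>C[Se:8][OH:3].c1cc([CH:7]=[CH2:5])ccn1`, and how high is the barrier of this step in two kinds of calculation? The reactant `C[Se@:8](=[O:3])[CH2:5][CH2:7]c1ccncc1` has selenium at its centre: Se8 bears a methyl group, the doubly bonded oxygen O3 and the methylene carbon C5, and it is drawn as a stereocentre. C5 is joined to a second methylene carbon, C7. Besides C5, C7 bears H7, one further hydrogen and a pyridine ring, six-membered with one nitrogen and attached at the ring carbon opposite that nitrogen. As drawn, from left to right, this step is a selenoxide syn elimination. Two bonds break, H7-C7 and C5-Se8, and one forms, H7-O3. C7-C5 rises to a double bond, and the selenium-oxygen bond is drawn single on the product side. One neutral molecule gives two neutral molecules. In `C[Se:8][OH:3]`, Se8 bears the methyl group and O3, and O3 now bears the former H7. In `[CH2:5]=[CH:7]c1ccncc1`, the pyridine ring carries a new vinyl group, with one hydrogen on C7 and two on the end carbon C5. Gas phase, electronic energies, barriers from the reactant at its lowest located minimum; the geometries come from B3LYP-D3(BJ)/def2-SVP. The barrier of this step: 17.3 kcal/mol at B3LYP-D3(BJ)/def2-SVP; 19.4 kcal/mol at B3LYP-D3(BJ)/def2-TZVP; the move, +2.1 kcal/mol. The class's own record, 67 steps computed alike: a median move of +2.6 kcal/mol, eight of ten from +1.8 kcal/mol to +3.2 kcal/mol: this step lies inside that span. What carries over to a next step computed alike is the barrier at B3LYP-D3(BJ)/def2-SVP plus the class's median, with an allowance of 0.8 kcal/mol, as an estimate of the barrier at B3LYP-D3(BJ)/def2-TZVP: it held in eight of ten or more of these steps. If nothing is added, this step's barrier at B3LYP-D3(BJ)/def2-SVP is 2.1 kcal/mol off the one at B3LYP-D3(BJ)/def2-TZVP; once the median is added the distance is 0.5 kcal/mol (the sum: 19.9 kcal/mol): within the allowance. This step is one of the 67 steps counted.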